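One partner, `C=CC[N+:8](=[CH2:7])[O-:3]`, has a nitrogen, N8, with a formal positive charge and three groups: an allyl group, the methylene carbon C7, joined to it by a double bond, and the oxygen O3, which has a formal negative charge. The other partner, `CO/[CH:9]=[CH:2]/C#N`, has a double bond between C9 and C2; C9 bears a methoxy group and C2 bears a cyano group. The step is drawn as `C=CC[N+:8](=[CH2:7])[O-:3].CO/[CH:9]=[CH:2]/C#N>>C=CC[N:8]1[CH2:7][C@@H:9](OC)[C@H:2](C#N)[O:3]1`. The step drawn here, read from left to right, is a 1,3-dipolar cycloaddition of a nitrone to an alkene. Reading the two sides against each other, two bonds form: C7-C9 and O3-C2. C7 becomes bound to C9, the carbon with the methoxy group, and O3 becomes bound to C2, the carbon with the cyano group. The product holds a ring of five atoms, N8, C7, C9, C2 and O3, with the allyl group on N8. C7-N8 drops to a single bond, and C9-C2 drops to a single bond. The formal charges on N8 and O3 are gone in the product, and the carbon-carbon double bond of the allyl group is drawn alike on both sides. The transition state traced here is the endo one, with the cyano group as reference group. For the numbers that come next, unless the sentence names something else, read every energy as electronic energy at B3LYP-D3(BJ)/def2-SVP in the gas phase and every barrier as measured from the complex of the two partners. The charges are IAO charges and the bond orders are of Wiberg's kind, in the IAO basis. The atoms to watch along the path are C7 and C9 on one side and O3 and C2 on the other. In the calculation, 3% of the way along the stretch of the path in which the bonds change, the electronic energy at B3LYP-D3(BJ)/def2-SVP in the gas phase lies 10.3 kcal/mol above the complex of the two partners; C7-C9 measures 2.58 Å (bond order 0.07), O3-C2 measures 2.55 Å (0.05). How high is the climb to the transition state? The calculation finds a barrier that comes to 24.0 kcal/mol above the complex of the two partners, in electronic energy at B3LYP-D3(BJ)/def2-SVP in the gas phase. Beside it stands a barrier that comes to 27.8 kcal/mol above the complex of the two partners, in electronic energy at ωB97M-V/def2-TZVP//B3LYP-D3(BJ)/def2-SVP in the gas phase. Where on the stretch does that transition state lie? The transition state comes at 47% of the stretch of the path in which the bonds change. How far have the two forming bonds come there, judged by bond order? The two forming bonds have made 43% of their change in bond order at the transition state, on average: by that measure (under 40% early, over 60% late) it is central; where it lies on the way, in per cent of the stretch, is another measure. Do C7-C9 and O3-C2 change together, or one after the other? Along the path C7-C9 changes before O3-C2. C7-C9 reaches half of its change at 43% of the stretch of the path in which the bonds change, and O3-C2 reaches half of its change at 65% of that stretch. Which of the two new bonds has come further at the transition state? C7-C9 is further along than O3-C2 at the transition state. Along the path the bonds change in one stage. C7-C9 and O3-C2 are the bonds to read once more. 98% of the way along the stretch of the path in which the bonds change, the electronic energy at B3LYP-D3(BJ)/def2-SVP in the gas phase lies 2.9 kcal/mol above the complex of the two partners; C7-C9 measures 1.58 Å (bond order 0.93), O3-C2 measures 1.58 Å (0.85). The point at 98% of that stretch is not the path's end: its energy stands 6.8 kcal/mol above the minimum at the product end of the path. The step has a reaction energy of -3.9 kcal/mol between the minima at the two ends of the path, in electronic energy at B3LYP-D3(BJ)/def2-SVP in the gas phase.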